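Read the drawing before anything else: `C1CC1[N+:9](=[CH2:7])[O-:8].COC(=O)C[C:1]#[CH:5]>>COC(=O)C[C:1]1=[CH:5][O:8][N:9](C2CC2)[CH2:7]1`. N9 carries a cyclopropyl ring and the positive charge, O8 carries the negative charge, and C7 is a bare methylene end. In the other partner, C5 is the terminal alkyne carbon with its one hydrogen, and C1 carries a methylene group that links it to the ester group. Two bonds form, C7-C1 and O8-C5, while C7-N9 drops to a single bond and C1-C5 drops to a double bond. The product holds a ring of five atoms. As drawn, from left to right, this step is a 1,3-dipolar cycloaddition of a nitrone to an alkyne.

What is still open? How high is the barrier of this step, and what exactly does such a figure count? Which kind of energy is meant, and what stands at zero? One saddle point carries several numbers, and each must be asked what it counts.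

Fix the convention before trusting any figure: the level is ωB97M-V/def2-TZVP//B3LYP-D3(BJ)/def2-SVP in the gas phase, the energies are given in electronic energy and a barrier is counted from the separated molecules, unless something else is named. On that footing the calculation gives a barrier of 12.9 kcal/mol in electronic energy above the separated molecules at ωB97M-V/def2-TZVP//B3LYP-D3(BJ)/def2-SVP in the gas phase.

Bare electronic energy leaves the vibrations out. What does zero-point energy do to the figure? The computed value is a barrier of 14.6 kcal/mol in electronic energy with zero-point energy above the separated molecules at ωB97M-V/def2-TZVP//B3LYP-D3(BJ)/def2-SVP in the gas phase. And with enthalpy in its place? Here the path shows a barrier of 14.0 kcal/mol in enthalpy above the separated molecules at ωB97M-V/def2-TZVP//B3LYP-D3(BJ)/def2-SVP in the gas phase. Free energy is the next kind to test, and the calculation arrives at a barrier of 27.5 kcal/mol in free energy (harmonic, 1 atm) above the separated molecules at ωB97M-V/def2-TZVP//B3LYP-D3(BJ)/def2-SVP in the gas phase.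

How are the soft vibrations handled in that number? The treatment of low modes after Grimme gives each vibration an entropy between that of a harmonic oscillator and that of a free rotor, closer to the rotor the softer the vibration, while zero-point energy and enthalpy stay harmonic. That treatment yields a barrier of 28.4 kcal/mol in free energy (low modes after Grimme, 1 atm) above the separated molecules at ωB97M-V/def2-TZVP//B3LYP-D3(BJ)/def2-SVP in the gas phase.

Which standard state is meant? For the harmonic treatment, a change of standard state brings a barrier of 25.6 kcal/mol in free energy (harmonic, 1 M) above the separated molecules at ωB97M-V/def2-TZVP//B3LYP-D3(BJ)/def2-SVP in the gas phase. For the low modes after Grimme, the same change brings a barrier of 26.5 kcal/mol in free energy (low modes after Grimme, 1 M) above the separated molecules at ωB97M-V/def2-TZVP//B3LYP-D3(BJ)/def2-SVP in the gas phase.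

All of these count from the separated molecules. Is that the right zero? The path has a minimum at its reactant end, the complex of the two partners. That zero yields a barrier of 19.8 kcal/mol in electronic energy above the complex of the two partners at ωB97M-V/def2-TZVP//B3LYP-D3(BJ)/def2-SVP in the gas phase. Its free-energy counterpart is a barrier of 22.1 kcal/mol in free energy (harmonic, 1 M) above the complex of the two partners at ωB97M-V/def2-TZVP//B3LYP-D3(BJ)/def2-SVP in the gas phase.

How far apart do the two zeros lie? Counted from the complex of the two partners the barrier in electronic energy at B3LYP-D3(BJ)/def2-SVP in the gas phase is 8.9 kcal/mol higher than counted from the separated molecules. One caution: in a basis of this size each partner borrows the other's basis functions once the two are close, which lowers the complex and the transition state by a few kcal/mol against the separated molecules (basis-set superposition).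

Where does the step lead? The step has a -39.6 kcal/mol reaction energy in electronic energy between the minima at the two ends of the path at B3LYP-D3(BJ)/def2-SVP in the gas phase. The path shows a -41.9 kcal/mol reaction energy in electronic energy between the minima at the two ends of the path at ωB97M-V/def2-TZVP//B3LYP-D3(BJ)/def2-SVP in the gas phase.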